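Notes on this one, starting from the drawing: `C=[N:2][C@H:9](N)[N:8](C)[CH:6]=C>>C/[N:8]=[CH:9]/N.C=[N:2][CH:6]=C`. C9 is a stereocentre with a hydrogen and an amino group on it, and it links two nitrogens, N2 and N8. N8 bears a methyl group, C9 and C6, and C6 is the inner carbon of a vinyl group. N2 carries a methylene end through a double bond. A carbon-nitrogen bond forms, two carbon-nitrogen bonds break and a carbon-nitrogen single bond becomes a double bond: this pattern the step shares with the other members of its class, steps that start from one molecule, all from a public data set, all recomputed at one level. Of a structure only the changing bonds, and which of them have an atom in common, decide on membership; 10 non-hydrogen atoms is the largest member's size. The reactant is one open-chain molecule with no formal charge anywhere. The vinyl group changes nitrogen: N8-C6 breaks and C6-N2 forms. C9-N2 breaks too, which leaves two molecules, and C9-N8 rises to a double bond. At the saddle point C6, N2, C9 and N8 make up a ring of four atoms. One product, `C/[N:8]=[CH:9]/N`, has the new double bond C9-N8, with C9 bearing a hydrogen and the amino group and N8 bearing the methyl group. The other, `C=[CH:6][N:2]=C`, has the new bond C6-N2: N2 now bears the vinyl group and the methylene end. In this class one molecule passes through the saddle point; its barriers here are measured from the minimum at the reactant end of the path, at B3LYP-D3(BJ)/def2-SVP, gas phase, on that level's own geometries and harmonic frequencies. The zero-point energy is the vibrational energy left at absolute zero; the saddle point's share less the starting point's is added to the electronic barrier. This step's barrier is 63.9 kcal/mol in electronic energy and 61.4 kcal/mol with zero-point energy: a correction of -2.5 kcal/mol. Four in five of 156 counted steps of the class show a correction from -3.6 kcal/mol to -1.6 kcal/mol, median -2.5 kcal/mol; this step's correction lies inside that range. On a further step of the class take 2.5 kcal/mol off the electronic barrier and keep a margin of 1.1 kcal/mol: that held in at least four of five counted steps. Checked on this step itself: 61.4 kcal/mol from the rule, 61.4 kcal/mol from the calculation, a distance of 0.0 kcal/mol, inside the margin.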